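Look at what stands on the reacting atoms in `[CH:5]#[N+:8][CH2-:7].Fc1ccc(C[C:3]#[CH:2])cc1>>Fc1ccc(C[C:3]2=[CH:2][CH2:7][N:8]=[CH:5]2)cc1`. On the left, C5 carries one hydrogen and is joined to N8, which bears a formal positive charge; C7, on the other side of N8, is a methylene end with a formal negative charge. In the second molecule, C2 carries one hydrogen, and C3 carries a methylene link to a fluorophenyl ring. What has to happen? Two bonds form, C5-C3 and C7-C2, and C3-C2 and C5-N8, triple bonds on the left, are drawn as double bonds on the right. The product has a five-membered ring, and the methylene link stays on C3.

As drawn, from left to right, this step is a 1,3-dipolar cycloaddition of a nitrile ylide to an alkyne.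

The saddle point and the minima on both sides were optimised at B3LYP-D3(BJ)/def2-SVP, the geometry's own level; every other level here is a single point on those structures. Now, what is open for you? How high is the barrier at each level? How far does the number differ from one level to the next? And what does each level give for the reaction energy?

The setting, unless another is named: electronic energy, B3LYP-D3(BJ)/def2-SVP, the gas phase, with a barrier measured from the separated molecules. The calculation gives a barrier of 5.8 kcal/mol in electronic energy above the separated molecules at B3LYP-D3(BJ)/def2-SVP in the gas phase. For the whole step it finds a reaction energy that comes to -92.9 kcal/mol in electronic energy between the separate, relaxed molecules of the two sides at B3LYP-D3(BJ)/def2-SVP in the gas phase.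

Which single point do you take up next? Start from the level whose name stands closest to the geometry's own. Its calculation yields a barrier of 10.4 kcal/mol in electronic energy above the separated molecules at B3LYP/6-31G(d)//B3LYP-D3(BJ)/def2-SVP in the gas phase, and the two sides are separated by a reaction energy that comes to -91.2 kcal/mol in electronic energy between the separate, relaxed molecules of the two sides at B3LYP/6-31G(d)//B3LYP-D3(BJ)/def2-SVP in the gas phase. Set against B3LYP-D3(BJ)/def2-SVP, B3LYP/6-31G(d)//B3LYP-D3(BJ)/def2-SVP raises the barrier, counted from the separated molecules, by 4.6 kcal/mol; both barriers are in electronic energy in the gas phase.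

Now hold that basis set and change the functional. You get a barrier of 6.1 kcal/mol in electronic energy above the separated molecules at M06-2X/6-31G(d)//B3LYP-D3(BJ)/def2-SVP in the gas phase, and for the step as a whole you get a reaction energy that comes to -99.3 kcal/mol in electronic energy between the separate, relaxed molecules of the two sides at M06-2X/6-31G(d)//B3LYP-D3(BJ)/def2-SVP in the gas phase. Set against B3LYP-D3(BJ)/def2-SVP, M06-2X/6-31G(d)//B3LYP-D3(BJ)/def2-SVP moves the barrier, counted from the separated molecules, by 0.3 kcal/mol: the two values count as about the same; both barriers are in electronic energy in the gas phase.

Two levels share the next basis set, so take them as a pair. The first of them has a barrier of 5.7 kcal/mol in electronic energy above the separated molecules at PBE0-D3(BJ)/def2-TZVP//B3LYP-D3(BJ)/def2-SVP in the gas phase, along with a reaction energy that comes to -99.7 kcal/mol in electronic energy between the separate, relaxed molecules of the two sides at PBE0-D3(BJ)/def2-TZVP//B3LYP-D3(BJ)/def2-SVP in the gas phase. Set against B3LYP-D3(BJ)/def2-SVP, PBE0-D3(BJ)/def2-TZVP//B3LYP-D3(BJ)/def2-SVP moves the barrier, counted from the separated molecules, by 0.1 kcal/mol: the two values count as about the same; both barriers are in electronic energy in the gas phase. Its partner has a barrier of 8.0 kcal/mol in electronic energy above the separated molecules at ωB97M-V/def2-TZVP//B3LYP-D3(BJ)/def2-SVP in the gas phase, along with a reaction energy that comes to -95.7 kcal/mol in electronic energy between the separate, relaxed molecules of the two sides at ωB97M-V/def2-TZVP//B3LYP-D3(BJ)/def2-SVP in the gas phase. Set against B3LYP-D3(BJ)/def2-SVP, ωB97M-V/def2-TZVP//B3LYP-D3(BJ)/def2-SVP raises the barrier, counted from the separated molecules, by 2.2 kcal/mol; both barriers are in electronic energy in the gas phase.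

One level remains, with a basis set of its own. What does it say? It comes out with a barrier of 8.4 kcal/mol in electronic energy above the separated molecules at ωB97X-D/6-311+G(d,p)//B3LYP-D3(BJ)/def2-SVP in the gas phase, and the step carries a reaction energy that comes to -97.2 kcal/mol in electronic energy between the separate, relaxed molecules of the two sides at ωB97X-D/6-311+G(d,p)//B3LYP-D3(BJ)/def2-SVP in the gas phase. Set against B3LYP-D3(BJ)/def2-SVP, ωB97X-D/6-311+G(d,p)//B3LYP-D3(BJ)/def2-SVP raises the barrier, counted from the separated molecules, by 2.6 kcal/mol; both barriers are in electronic energy in the gas phase.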